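`COc1cccc(/[CH:8]=[N+:4](/C)[O-:5])c1.C[C:1]#[CH:3]`

Student: What has to happen for this nitrone and this alkyne to give the ring, and how high is the barrier on the way?

Tutor: Two bonds have to be made, C8-C1 and O5-C3, in this reaction: `COc1cccc(/[CH:8]=[N+:4](/C)[O-:5])c1.C[C:1]#[CH:3]>>COc1cccc([C@@H:8]2[N:4](C)[O:5][CH:3]=[C:1]2C)c1`. As drawn, nothing has to be broken outright. Let us read the left side atom by atom. In `COc1cccc(/[CH:8]=[N+:4](/C)[O-:5])c1`, C8 carries one hydrogen and the aryl ring with its methoxy group, and it is double-bonded to N4. N4 is drawn with a plus sign and a methyl group, and O5, bonded to N4, is drawn with a minus sign. In `[CH:3]#[C:1]C`, the triple bond joins C1, which bears a methyl group, to C3, which bears a hydrogen.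

Now pair the atoms off: C8 goes with C1, and O5 goes with C3. On the right, in `COc1cccc([C@H:8]2[C:1](C)=[CH:3][O:5][N:4]2C)c1`, the atoms C8, N4, O5, C3 and C1 stand in a ring of five atoms, with one nitrogen, one oxygen and three carbons. Both signs are gone. In that ring C8-N4 is drawn single and C1-C3 is drawn double. N4 keeps its methyl group, C1 keeps its methyl group, and the aryl ring stays on C8, which now has four different neighbours.

As drawn, from left to right, this step is a 1,3-dipolar cycloaddition of a nitrone to an alkyne.

What remains open is the path between these two drawings, and two conventions come with it. To begin with, unless something else is named, barriers are counted from the complex of the two partners and given in electronic energy, in the gas phase, at B3LYP-D3(BJ)/def2-SVP. The bond orders are of Wiberg's kind, in the IAO basis. Along the path the bonds change in one stage.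

Where do C8, C1, O5 and C3 stand near the start of that stretch? At 4% of the stretch of the path in which the bonds change, the electronic energy at B3LYP-D3(BJ)/def2-SVP in the gas phase is 9.0 kcal/mol above the complex of the two partners, with C8-C1 at 2.66 Å (bond order 0.06), O5-C3 at 2.40 Å (0.08).

How high is the barrier to making C8-C1 and O5-C3? The calculation finds a barrier that comes to 19.4 kcal/mol above the complex of the two partners, in electronic energy at B3LYP-D3(BJ)/def2-SVP in the gas phase. Beside it stands a barrier that comes to 22.2 kcal/mol above the complex of the two partners, in electronic energy at ωB97M-V/def2-TZVP//B3LYP-D3(BJ)/def2-SVP in the gas phase.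

Where does the transition state lie? 41% of the stretch of the path in which the bonds change lies before the transition state.

And how far have the two new bonds come at the transition state? The two forming bonds have made 33% of their change in bond order at the transition state, on average: by that measure (under 40% early, over 60% late) it is early; where it lies on the way, in per cent of the stretch, is another measure.

Now take the same four atoms, C8, C1, O5 and C3, once more. At 96% of the stretch of the path in which the bonds change, the electronic energy at B3LYP-D3(BJ)/def2-SVP in the gas phase is 26.0 kcal/mol below the complex of the two partners, with C8-C1 at 1.61 Å (bond order 0.91), O5-C3 at 1.46 Å (0.98). The point at 96% of that stretch is not the path's end: its energy stands 10.8 kcal/mol above the minimum at the product end of the path. The calculation gives a reaction energy that comes to -36.8 kcal/mol between the minima at the two ends of the path, in electronic energy at B3LYP-D3(BJ)/def2-SVP in the gas phase.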